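`CC(=O)[C:4]#[N+:7][N-:2]C.CO[C:9](C)=[CH2:3]`

Five atoms, C4, N7, N2, C3 and C9, make up the ring in which the bonds change in `CC(=O)[C:4]#[N+:7][N-:2]C.CO[C:9](C)=[CH2:3]>>CO[C@:9]1(C)[C:4](C(C)=O)=[N:7][N:2](C)[CH2:3]1`. As drawn, from left to right, this step is a 1,3-dipolar cycloaddition of a nitrile imine to an alkene.

What do the structures show? In the first reactant, C4 bears an acetyl group and N2 a methyl group, with the formal positive charge on N7 and the formal negative charge on N2. In the second, C9 bears a methoxy group and a methyl group, and C3 is a methylene end. C4-C9 forms and N2-C3 forms. C9-C3 drops to a single bond, and C4-N7 drops to a double bond.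

What stays open? How high is the barrier of this step, to which kind of energy does a given number belong, and from which zero is it counted?

Which number comes at the head? Here the level is ωB97M-V/def2-TZVP//B3LYP-D3(BJ)/def2-SVP in the gas phase, the energies are given in electronic energy and a barrier is counted from the separated molecules, unless something else is named. The saddle point of the step carries a 16.0 kcal/mol barrier in electronic energy above the separated molecules at ωB97M-V/def2-TZVP//B3LYP-D3(BJ)/def2-SVP in the gas phase.

What does zero-point energy make of that number? The calculation finds a 17.0 kcal/mol barrier in electronic energy with zero-point energy above the separated molecules at ωB97M-V/def2-TZVP//B3LYP-D3(BJ)/def2-SVP in the gas phase.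

And enthalpy? This kind of energy places the step at a 16.4 kcal/mol barrier in enthalpy above the separated molecules at ωB97M-V/def2-TZVP//B3LYP-D3(BJ)/def2-SVP in the gas phase.

How does free energy place it? The same saddle point stands at a 30.3 kcal/mol barrier in free energy (harmonic, 1 atm) above the separated molecules at ωB97M-V/def2-TZVP//B3LYP-D3(BJ)/def2-SVP in the gas phase. A different treatment of the low modes brings a 30.6 kcal/mol barrier in free energy (low modes after Grimme, 1 atm) above the separated molecules at ωB97M-V/def2-TZVP//B3LYP-D3(BJ)/def2-SVP in the gas phase.

What of the standard state? The standard state of a free energy is the reference concentration of a dissolved species, or the reference pressure of a gas, to which its value is referred. With that reference changed, the step has a 28.4 kcal/mol barrier in free energy (harmonic, 1 M) above the separated molecules at ωB97M-V/def2-TZVP//B3LYP-D3(BJ)/def2-SVP in the gas phase. With the low modes treated differently as well, it comes out with a 28.7 kcal/mol barrier in free energy (low modes after Grimme, 1 M) above the separated molecules at ωB97M-V/def2-TZVP//B3LYP-D3(BJ)/def2-SVP in the gas phase.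

From where else can the count start? The two partners form a complex, and that minimum offers a second zero. Seen from there, the step has a 15.4 kcal/mol barrier in electronic energy above the complex of the two partners at ωB97M-V/def2-TZVP//B3LYP-D3(BJ)/def2-SVP in the gas phase. The free energy of the same climb appears as a 19.7 kcal/mol barrier in free energy (harmonic, 1 atm) above the complex of the two partners at ωB97M-V/def2-TZVP//B3LYP-D3(BJ)/def2-SVP in the gas phase.

Where does the step lead? The path ends at `CO[C@@:9]1(C)[CH2:3][N:2](C)[N:7]=[C:4]1C(C)=O`, whose ring holds C9, C4, N7, N2 and C3. One calculation finds a reaction energy of -59.2 kcal/mol in electronic energy between the minima at the two ends of the path at B3LYP-D3(BJ)/def2-SVP in the gas phase. The other finds a reaction energy of -65.7 kcal/mol in electronic energy between the minima at the two ends of the path at ωB97M-V/def2-TZVP//B3LYP-D3(BJ)/def2-SVP in the gas phase.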